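On the acid side of the cyclopentyl member, `C1CCC([C:1](=[O:4])[O:8][OH:2])C1`, C1 carries O4 as a carbonyl oxygen and O8 of the peroxide unit; O8 is bonded to O2, and O2 to H2. The 4-chlorophenyl member, `Clc1ccc([C:1](=[O:4])[O:8][OH:2])cc1`, is labelled alike, and ethylene, `C=C`, is the partner of both. The reaction is drawn as `[CH2:9]=[CH2:6].C1CCC([C:1](=[O:4])[O:8][OH:2])C1>>[CH2:9]1[CH2:6][O:2]1.C1CCC([C:1]([OH:4])=[O:8])C1` for the cyclopentyl member: C9-O2 and C6-O2 form, O2-O8 breaks, O2-H2 breaks and H2-O4 forms. The one change is the group on C1, a cyclopentyl group in one member and a 4-chlorophenyl group in the other. C1 is bonded to both O4 and O8, and each of these oxygens gains or loses a bond to H2 or O2.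

The forecaster reasoned that the transition state would be electrophilic at O2. The forecaster argued that whatever made O2 more electron-poor would lower the barrier. The forecaster mistakenly took the 4-chlorophenyl group to pull density from the acyl unit by conjugation with the carbonyl, when the ring in fact donates by conjugation and withdraws inductively; the chlorine was expected to add an inductive pull. The cyclopentyl group was thought to push density toward the acyl fragment. The forecaster expected the 4-chlorophenyl member to have the lower barrier, and the forecaster guessed a size for the gap.

Unless something else is named, barriers are counted from the separated molecules and given in electronic energy, in the gas phase, at ωB97M-V/def2-TZVP//B3LYP-D3(BJ)/def2-SVP. The blind forecast that the 4-chlorophenyl member would have the lower barrier holds: the barrier in electronic energy above the separated molecules at ωB97M-V/def2-TZVP//B3LYP-D3(BJ)/def2-SVP in the gas phase for the cyclopentyl member, 26.8 kcal/mol, is higher than that for the 4-chlorophenyl member, 24.6 kcal/mol. In the calculation, the barrier in electronic energy above the separated molecules at ωB97M-V/def2-TZVP//B3LYP-D3(BJ)/def2-SVP in the gas phase of the cyclopentyl member lies 2.2 kcal/mol above that of the 4-chlorophenyl member. As for the size of the gap, the blind forecast of 2.5 kcal/mol for the gap by which the 4-chlorophenyl member would lie below the other, both barriers taken in electronic energy above the separated molecules at ωB97M-V/def2-TZVP//B3LYP-D3(BJ)/def2-SVP in the gas phase, came out 0.3 kcal/mol too large, which counts as a hit.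

What happens at the transition state of each member? Bond orders are Wiberg bond orders in the IAO basis, at B3LYP-D3(BJ)/def2-SVP. The transition state is early in both members. O8 is bonded to C1, and O2-O8 breaks. At the transition state of the cyclopentyl member, O2-H2 is less advanced than O2-O8, and O2-O8 is further along than H2-O4 at the transition state of the cyclopentyl member. Turning to the 4-chlorophenyl member, O2-O8 is further along than O2-H2 at the transition state of the 4-chlorophenyl member, and O2-O8 is further along than H2-O4 at the transition state of the 4-chlorophenyl member. O4 is the other neighbour of C1, and it receives H2 from O2. Around H2, H2-O4 at the transition state of the cyclopentyl member, 1.57 Å, is longer than O2-H2, 1.02 Å, while O2-H2 at the transition state of the 4-chlorophenyl member, 1.02 Å, is shorter than H2-O4, 1.58 Å. Ethylene supplies the two carbons of the new bonds to O2. At these carbons, C9-O2 at the transition state of the cyclopentyl member, 2.02 Å, and C6-O2, 2.04 Å, are about the same, and C9-O2 and C6-O2 are about equally far along at the transition state of the cyclopentyl member. In the other member, C9-O2 at the transition state of the 4-chlorophenyl member, 2.04 Å, and C6-O2, 2.05 Å, are about the same, and C9-O2 and C6-O2 are about equally far along at the transition state of the 4-chlorophenyl member. Set side by side, the two members are about the same in the C9-O2 distance, the C6-O2 distance, the H2-O4 distance, the O2-H2 distance, the O2-O8 distance, the share of its change in bond order that C9-O2 has made, the share of its change in bond order that C6-O2 has made, the share of its change in bond order that H2-O4 has made, the share of its change in bond order that O2-H2 has made and the share of its change in bond order that O2-O8 has made, all at the transition state.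

Both members end in `C1CO1` and a carboxylic acid, `O=C(O)C1CCCC1` or `O=C(O)c1ccc(Cl)cc1`. The reaction energy in electronic energy between the separate, relaxed molecules of the two sides at ωB97M-V/def2-TZVP//B3LYP-D3(BJ)/def2-SVP in the gas phase for the 4-chlorophenyl member, -48.8 kcal/mol, is lower than that for the cyclopentyl member, -47.4 kcal/mol. For a second pair of barriers, the barrier in electronic energy above the separated molecules at B3LYP-D3(BJ)/def2-SVP in the gas phase for the 4-chlorophenyl member, 14.7 kcal/mol, is lower than that for the cyclopentyl member, 16.0 kcal/mol.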